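`C=C[CH:5]=[C:6]=O.CCO[CH:1]=[CH2:7]`

Which bonds among C5, C6, C1 and C7 have to be made and broken can be read off the reaction as drawn: `C=C[CH:5]=[C:6]=O.CCO[CH:1]=[CH2:7]>>C=C[C@@H:5]1[C:6](=O)[C@@H:1](OCC)[CH2:7]1`. As drawn, from left to right, this step is a [2+2] cycloaddition of a ketene with an alkene to a cyclobutanone. Two separate molecules stand on the left. One of them, `C=C[CH:5]=[C:6]=O`, is the ketene: a chain of cumulated double bonds links the oxygen through C6 to C5, and C5 carries a vinyl group and one hydrogen. The other, `[CH2:7]=[CH:1]OCC`, is the alkene, here ethyl vinyl ether: C1 carries the ethoxy group and one hydrogen, and C7 is a methylene end. One molecule stands on the right, `C=C[C@H:5]1[CH2:7][C@H:1](OCC)[C:6]1=O`, the cyclobutanone. Its ring consists of four carbon atoms. Two bonds are new on the product side. C5-C7 forms between the vinyl-bearing carbon of the ketene and the methylene end of the alkene. C6-C1 forms between the carbon of the ketene that bears the oxygen and the ethoxy-bearing carbon of the alkene. C5-C6 drops to a single bond. C1-C7 drops to a single bond as well. In the product, C6 is the carbonyl carbon, with C5 and C1 as its neighbours in the ring. C5 and C1 are stereocentres there, and the product is drawn with a defined configuration at each. Throughout this class two molecules become one; the two reaction energies told here are taken between the separate, relaxed molecules of the two sides, as the product side's energy less the reactant side's; everything here is at B3LYP-D3(BJ)/def2-SVP in the gas phase, the geometries and harmonic frequencies too. This step has an electronic reaction energy of -17.8 kcal/mol; with zero-point energy it stands at -14.3 kcal/mol: a correction of +3.5 kcal/mol. The correction is a change in zero-point energy, the energy that every vibration keeps even at absolute zero: two molecules end as one, so free motion has turned into further vibrations, and the product side holds more zero-point energy. For the 22,029 computed steps of whatever class in which two molecules become one, the largest with 28 non-hydrogen atoms, the corrections centre on a median of +4.5 kcal/mol, with four in five between +3.4 kcal/mol and +5.6 kcal/mol; for a similar step of a class not counted here: add 4.5 kcal/mol to its electronic reaction energy; margin 1.1 kcal/mol. That count is mostly of cycloadditions, though, and a whole class of any kind can lie outside its margin. Among 85 counted steps of this class the median correction is +4.1 kcal/mol; +3.5 kcal/mol to +5.0 kcal/mol holds four in five; this step lies at the lower end of that range. To estimate the reaction energy with zero-point energy of a further step of this class, add 4.1 kcal/mol to its electronic reaction energy and allow 0.9 kcal/mol, as far as that range reaches from the median; both margins are on the correction between the two kinds of energy, neither on the level's own error. Worked on this step, the rule by the count of molecules gives -13.3 kcal/mol; computed: -14.3 kcal/mol; 1.0 kcal/mol apart, inside the count's margin of 1.1 kcal/mol. By the class's median, -17.8 kcal/mol plus 4.1 kcal/mol, the estimate for this step is -13.7 kcal/mol: a gap of 0.6 kcal/mol to the computed -14.3 kcal/mol, inside the class's margin of 0.9 kcal/mol; the nearer estimate is the class's.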